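Both reactions use the same alkyne, `C#CC`, and both make the same set of bond changes. With the 3-chlorophenyl member the reaction as drawn is `C[C:7]#[CH:1].Clc1cccc([S:9][OH:8])c1>>C/[CH:7]=[CH:1]/[S@:9](c1cccc(Cl)c1)=[O:8]`, and with the cyclopropyl member it is `C[C:7]#[CH:1].C1CC1[S:9][OH:8]>>C/[CH:7]=[CH:1]/[S@:9](C1CC1)=[O:8]`. Read the labels and the job is plain: H8 comes off O8 and goes to C7, while C1 bonds to S9. In bond terms, C7-H8 forms, C1-S9 forms and O8-H8 breaks. C7-C1 is drawn triple in the alkyne and double in the product, with the methyl group still on C7 and the sulfur now on C1, and S9-O8 goes from single to double.

One thing differs between the two reactions: the group on S9, cyclopropyl in one and 3-chlorophenyl in the other. That group sits directly on a reacting atom, S9, which takes on a new bond to C1 and is also bonded to O8, the atom that gives up H8. Choosing between these two sulfur partners, I want four answers. What does the swap do to the barrier? How far has each bond come at the transition state? What charge does S9 carry there? Where does each reaction end?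

Take the barrier. What follows is electronic energy at ωB97M-V/def2-TZVP on geometries from B3LYP-D3(BJ)/def2-SVP in the gas phase, with each barrier counted from the separated molecules, wherever nothing else is named. In the calculation, from the cyclopropyl member to the 3-chlorophenyl member the barrier in electronic energy above the separated molecules at ωB97M-V/def2-TZVP//B3LYP-D3(BJ)/def2-SVP in the gas phase goes down by 1.9 kcal/mol, from 19.0 kcal/mol to 17.1 kcal/mol.

Next come the transition states of the two members, side by side. By bond order is meant the Wiberg bond order in the IAO basis, by charge the IAO charge, at B3LYP-D3(BJ)/def2-SVP. The group stands on S9. The next bond to ask about is C1-S9, then O8-H8 on the neighbouring oxygen, then C7-H8 at the other end of the hydrogen's move. Has any of them come a different distance in one member, and do the charges on C7, C1, O8 and H8 shift? The two members are about the same in the share of its change in bond order that C7-H8 has made, the share of its change in bond order that C1-S9 has made, the share of its change in bond order that O8-H8 has made, the charge on C7, the charge on C1, the charge on O8 and the charge on H8, all at the transition state.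

Within each member, the hydrogen's two bonds can be set against each other, O8-H8 going and C7-H8 coming. At the transition state of the cyclopropyl member, O8-H8 and C7-H8 are about equally far along. At the transition state of the 3-chlorophenyl member, O8-H8 and C7-H8 are about equally far along.

That leaves S9 itself, the atom that carries the group. The charge on S9 at the transition state of the cyclopropyl member, 0.62 e, is more negative than that at the transition state of the 3-chlorophenyl member, 0.66 e.

Now the end of the road, product against starting molecules. The calculation has it that the reaction energy in electronic energy between the separate, relaxed molecules of the two sides at ωB97M-V/def2-TZVP//B3LYP-D3(BJ)/def2-SVP in the gas phase for the cyclopropyl member, -29.3 kcal/mol, is lower than that for the 3-chlorophenyl member, -27.6 kcal/mol.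

A second pair of barriers comes from the calculation as well, and the barrier in electronic energy above the separated molecules at B3LYP-D3(BJ)/def2-SVP in the gas phase for the cyclopropyl member, 11.8 kcal/mol, and that for the 3-chlorophenyl member, 11.6 kcal/mol, are about the same.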